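What would somebody think who sees only the two drawings? The forecaster reasoned that a strongly exothermic ring closure of this kind should pass its saddle point early. It expected both new bonds to be still long there, and it expected the two molecules to be only slightly bent out of their resting shapes. The forecaster thought the carbon end of the three-atom unit to be its more electrophilic end. It reasoned that the unsubstituted alkene carbon would be the easier one to reach. From that it expected the carbon-carbon contact to be the tighter of the two. The oxygen-carbon contact should stay somewhat longer, since the forecaster judged the oxygen end less reactive and the inner alkene carbon less accessible. For the barrier, the forecaster argued that an alkyl group on the three-atom unit would make it a little less reactive. It thought the ether group on the alkene would count for almost nothing electronically. I keep all that in mind and go through the structures myself.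

I start with names. In what follows, partner A is `CC(C)[C:1]#[N+:4][O-:7]`, which bears C1, N4 and O7, and partner B is `[CH2:2]=[CH:8]COC`, which bears C2 and C8. The whole change, with labels, is `CC(C)[C:1]#[N+:4][O-:7].COC[CH:8]=[CH2:2]>>COC[C@H:8]1[O:7][N:4]=[C:1](C(C)C)[CH2:2]1`. I read it off slowly. C1 carries the isopropyl group. C8 carries the methoxymethyl group, and C2 is the free methylene end. C1-C2 forms. O7-C8 forms. That gives a ring of five atoms in the product `COC[C@@H]1CC(C(C)C)=NO1`, with the ether arm on the carbon next to the ring oxygen. The reacting atoms also make a ring of five atoms at the saddle point. I commit to that and move on to the geometry.

How close are the ends at the saddle point? I take the carbon-carbon contact to begin with. The optimised structure has C1-C2 measuring 2.20 Å at the transition state. The forecast of 2.22 Å for C1-C2 was 0.02 Å too long, which counts as a hit. For scale, the same pair of atoms ends as C1-C2 measuring 1.51 Å at the product end of the path. Now the oxygen side. Here I find O7-C8 measuring 2.35 Å at the transition state. On this distance, the forecast of 2.40 Å for O7-C8 was 0.05 Å too long, which counts as a hit. The finished ring shows O7-C8 measuring 1.45 Å at the product end of the path.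

Next question: how high is the climb? I need a convention before any energy, and it is this: unless something else is named, an energy here is an electronic energy at ωB97X-D/def2-TZVP on geometries from B3LYP-D3(BJ)/def2-SVP in the gas phase, and a barrier is counted from the separated molecules. Where does the cost sit? A split of the barrier into parts answers that: the 17.3 kcal/mol of electronic energy to distort partner A, the 4.4 kcal/mol of electronic energy to distort partner B and the electronic interaction energy of -13.6 kcal/mol between them add up to the barrier of 8.1 kcal/mol in electronic energy above the separated molecules at B3LYP-D3(BJ)/def2-SVP in the gas phase. Then the value I am really after. The calculation gives a barrier in electronic energy above the separated molecules at ωB97X-D/def2-TZVP//B3LYP-D3(BJ)/def2-SVP in the gas phase that comes to 14.3 kcal/mol. The blind forecast of 13.0 kcal/mol for the barrier in electronic energy above the separated molecules at ωB97X-D/def2-TZVP//B3LYP-D3(BJ)/def2-SVP in the gas phase was 1.3 kcal/mol too low, which counts as a hit. On the far side of the saddle point stands a reaction energy of -47.8 kcal/mol in electronic energy between the separate, relaxed molecules of the two sides at ωB97X-D/def2-TZVP//B3LYP-D3(BJ)/def2-SVP in the gas phase.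

One thing is left: where on the way from reactants to product does the saddle point lie? Lengths alone do not tell me how much bonding is there. I turn to bond orders, and a word on definitions goes with them: the charges are IAO charges and the bond orders are of Wiberg's kind, in the IAO basis, at B3LYP-D3(BJ)/def2-SVP. In these terms, C1-C2 has covered 30% of the way to its product bond order at the transition state, and O7-C8 has covered 23% of the way to its product bond order. Over both contacts, the two forming bonds have made 26% of their change in bond order on average. As to the position of the saddle point, the blind forecast that the transition state would be early holds: the transition state is early.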